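Read off the structures in `[CH:8]#[N+:3][S-:9].O=C/[CH:6]=[CH:4]/c1ccco1>>O=C[C@H:6]1[S:9][N:3]=[CH:8][C@@H:4]1c1ccco1`, the reacting atoms bear these groups: C8 carries one hydrogen, N3 next to it holds a formal positive charge, and S9 is a terminal sulfur with a formal negative charge, while across the alkene C6 bears a formyl group and C4 bears a furan ring. As drawn, from left to right, this step is a 1,3-dipolar cycloaddition of a nitrile sulfide to an alkene.

The nitrile sulfide `[CH:8]#[N+:3][S-:9]` is a chain of three heavy atoms, C8, N3 and S9, with a triple bond between C8 and N3 and a single bond between N3 and S9. The alkene `O=C/[CH:6]=[CH:4]/c1ccco1` is an aldehyde. Its formyl carbon is bonded directly to C6, and its furan ring is bound to C4 through the ring carbon next to the furan oxygen. C4 and C6 each also carry one hydrogen, and the formyl group and the furan ring stand trans across the double bond as drawn. Of the four atoms that gain a new bond, C4 and C6 carry carbon substituents, C8 carries hydrogen alone, and S9 carries no group.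

Two bonds form. C8-C4 joins the carbon end of the nitrile sulfide to the alkene carbon that bears the furan ring. S9-C6 joins the sulfur end to the alkene carbon that bears the formyl group. The pairing is thus C8 with C4 and S9 with C6. C4-C6 drops to a single bond. C8-N3, a triple bond in the drawn nitrile sulfide, is a double bond in the drawn product. No pair of atoms bonded in the reactants comes apart, and every atom of the two reactants ends up in the one product. The carbonyl bond of the formyl group and the furan ring are drawn unchanged from reactants to product.

The product `O=C[C@H:6]1[S:9][N:3]=[CH:8][C@@H:4]1c1ccco1` holds a five-membered ring of one sulfur, one nitrogen and three carbons, and the sequence round it runs S9, N3, C8, C4, C6 and back to S9. In this product the formyl group stands on C6, next to S9, and the furan ring stands on C4, next to C8. C8 keeps its hydrogen, and C4 and C6 are drawn as stereocentres, each with one hydrogen. In the transition state the carbonyl bond of the formyl group is turned s-cis to the reacting double bond C4-C6.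

Counted from the complex of the two partners, the energies are electronic, at B3LYP-D3(BJ)/def2-SVP in the gas phase; how far a bond has come is measured by the share made of its change in Wiberg bond order from end to end of the path. 9.3 kcal/mol up to the saddle point, -29.7 kcal/mol from end to end of the path. At the saddle point C8-C4 measures 2.15 Å (bond order 0.32) and S9-C6 measures 2.77 Å (bond order 0.22). 28%: so far, on the mean, the two forming bonds have come at the saddle point; over 410 steps of the class, computed alike, the median is 27%, and the middle eight tenths run from 22% to 32%: this step lies inside that span. Of these steps the half with a reaction energy of -33.6 kcal/mol or under has its saddle points at a median of 26%, the other half at 29%: in this class the bonds have come less far at the saddle points of the more downhill steps; this step is of the less downhill half. Its class beside two others computed alike, in the order of their median reaction energies; each gives that median and the median of how far the bonds have come at the saddle points: this step's class, 410 steps: -33.6 kcal/mol, 27%; a [3,3]-sigmatropic rearrangement of an allylic cyanate or thiocyanate to an isocyanate or isothiocyanate, 162 steps: -29.8 kcal/mol, 38%; a [2+2] cycloreversion of a beta-lactone to a ketene and a carbonyl compound, 143 steps: +25.4 kcal/mol, 62%. A next step of this step's class has 5 points to allow for around the class's median: eight of ten or more of its steps keep within that; less far the more downhill that next step is. With the geometries unchanged, a better level, ωB97M-V/def2-TZVP, gives this step a reaction energy of -41.2 kcal/mol. At ωB97M-V/def2-TZVP the median reaction energy for this step's class would be about -44 kcal/mol in place of -33.6 kcal/mol.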